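Read the labels in `C[n:7]1[n:1][n:4][c:6](-c2ccc(Cl)cc2)[n:3]1>>C[N-:7][N+:3]#[C:6]c1ccc(Cl)cc1.[N:1]#[N:4]`: a methyl group sits on N7, and a phenyl ring carrying chlorine at its para position sits on C6. The ring has five atoms, four nitrogens and one carbon. N7 has N1 and N3 as ring neighbours, while C6 has N3 and N4. As drawn, from left to right, this step is a loss of dinitrogen from a 2,5-disubstituted tetrazole to a nitrile imine.

Set the two sides against each other. C6-N4 breaks and N7-N1 breaks. N1 and N4 leave as a separate molecule with a triple bond between them. N3 stays bonded to N7 and C6, C6-N3 is drawn as a triple bond in the product, and the drawing places a positive formal charge on N3 and a negative one on N7.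

That is bookkeeping, and it carries no energy. What has to be known? How high is the saddle point between these two ends? Does that height stay put when the level of theory changes? Does a surrounding continuum move it? Where does the path end?

Any number needs its terms fixed: the level is ωB97M-V/def2-TZVP//B3LYP-D3(BJ)/def2-SVP in the gas phase and the energies are given in electronic energy, unless something else is named; a barrier is counted from the reactant at its lowest located minimum. The calculation assigns this saddle point a barrier of 52.2 kcal/mol in electronic energy above the reactant at its lowest located minimum at ωB97M-V/def2-TZVP//B3LYP-D3(BJ)/def2-SVP in the gas phase.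

Is that the one barrier of this step? The same optimised structures can be scored again. The barrier in electronic energy above the reactant at its lowest located minimum in the gas phase, always with the saddle point and the minima on both sides as optimised at B3LYP-D3(BJ)/def2-SVP, comes to 44.4 kcal/mol at B3LYP-D3(BJ)/def2-SVP, 43.2 kcal/mol at B3LYP-D3(BJ)/6-31G(d), 51.1 kcal/mol at M06-2X/def2-TZVP, 50.7 kcal/mol at PBE0-D3(BJ)/def2-TZVP and 52.2 kcal/mol at ωB97M-V/def2-TZVP.

A sceptic next asks for each figure against the level that produced the geometries. Going from B3LYP-D3(BJ)/def2-SVP to B3LYP-D3(BJ)/6-31G(d)//B3LYP-D3(BJ)/def2-SVP, in electronic energy in the gas phase, lowers the barrier, counted from the reactant at its lowest located minimum, by 1.2 kcal/mol. Going from B3LYP-D3(BJ)/def2-SVP to M06-2X/def2-TZVP//B3LYP-D3(BJ)/def2-SVP, in electronic energy in the gas phase, raises the barrier, counted from the reactant at its lowest located minimum, by 6.7 kcal/mol. In the same comparison, going from B3LYP-D3(BJ)/def2-SVP to PBE0-D3(BJ)/def2-TZVP//B3LYP-D3(BJ)/def2-SVP, in electronic energy in the gas phase, raises the barrier, counted from the reactant at its lowest located minimum, by 6.4 kcal/mol.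

Every figure so far treats the molecule alone. What does a continuum do to the height? The calculation holds four such cases, two models for each of two solvents. Going from the gas phase to a conductor-like polarizable continuum model of acetonitrile at B3LYP-D3(BJ)/def2-SVP, in electronic energy, raises the barrier, counted from the reactant at its lowest located minimum, by 3.1 kcal/mol. With the second model of that solvent, going from the gas phase to the SMD (solvation model based on density) continuum model of acetonitrile at B3LYP-D3(BJ)/def2-SVP, in electronic energy, raises the barrier, counted from the reactant at its lowest located minimum, by 4.3 kcal/mol. Turning to the other solvent, going from the gas phase to a conductor-like polarizable continuum model of toluene at B3LYP-D3(BJ)/def2-SVP, in electronic energy, raises the barrier, counted from the reactant at its lowest located minimum, by 1.8 kcal/mol. With its second model, going from the gas phase to the SMD (solvation model based on density) continuum model of toluene at B3LYP-D3(BJ)/def2-SVP, in electronic energy, raises the barrier, counted from the reactant at its lowest located minimum, by 2.7 kcal/mol.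

One question remains: where does the path lead?

The path ends with a 25.6 kcal/mol reaction energy in electronic energy between the minima at the two ends of the path at B3LYP-D3(BJ)/def2-SVP in the gas phase.

The same path has a 27.3 kcal/mol reaction energy in electronic energy between the minima at the two ends of the path at ωB97M-V/def2-TZVP//B3LYP-D3(BJ)/def2-SVP in the gas phase.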